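`CNC(=O)[c:9]1[n:4][n:7][cH:1][n:8][n:3]1.C[C:2]#[CH:10]`

Two bonds to make, C9-C2 and C1-C10, in this reaction: `CNC(=O)[c:9]1[n:4][n:7][cH:1][n:8][n:3]1.C[C:2]#[CH:10]>>CNC(=O)[C@@:9]12[N:4]=[N:7][C@@H:1]([N:8]=[N:3]1)[CH:10]=[C:2]2C`. The step drawn here, read from left to right, is a Diels-Alder reaction of an azine with an alkyne. The azine is `CNC(=O)[c:9]1[n:4][n:7][cH:1][n:8][n:3]1`, a six-membered ring of four nitrogens and two carbons. Reading the labels round that ring gives C9, N4, N7, C1, N8, N3, which puts C9 and C1 opposite each other, with N3 and N4 as the neighbours of C9 and N7 and N8 as the neighbours of C1. C9 carries the methylamide group, bonded through its carbonyl carbon, and C1 carries a hydrogen. The alkyne is propyne, `[CH:10]#[C:2]C`: C2 carries the methyl group and C10 carries a hydrogen. C9 bonds to the methyl-bearing alkyne carbon, and C1 bonds to the hydrogen-bearing one. No bond is drawn as breaking outright. C2-C10 drops from a triple to a double bond. C9-N3, C9-N4, N8-C1 and N7-C1 each drops to a single bond, while N3-N8 and N4-N7 each rises to a double bond. The product is the bicyclic `CNC(=O)[C@:9]12[N:4]=[N:7][C@H:1]([CH:10]=[C:2]1C)[N:8]=[N:3]2`: C9 and C1 are its bridgeheads, linked by three two-atom bridges, N4-N7, N3-N8 and C2-C10. Reaction energies are differences between the separate, relaxed molecules of the two sides; one set of geometries, optimised at B3LYP-D3(BJ)/def2-SVP, serves both levels; all energies are electronic energies in the gas phase. At M06-2X/def2-TZVP this step's reaction energy is -39.0 kcal/mol; at ωB97M-V/def2-TZVP it is -42.0 kcal/mol, a shift of -3.0 kcal/mol. Among the 182 steps counted for this class, the shift has its median at -3.1 kcal/mol; -4.0 kcal/mol to -2.2 kcal/mol holds eight of ten; this step, one of those counted, lies inside that span. For a further step of this class, take 3.1 kcal/mol off its reaction energy at M06-2X/def2-TZVP to estimate the one at ωB97M-V/def2-TZVP, usually to within 0.9 kcal/mol (how far that span reaches from its median); such a margin covers the move from one level to the other and says nothing of the error left at the second. Worked on this step, -39.0 kcal/mol less 3.1 kcal/mol makes -42.1 kcal/mol, where ωB97M-V/def2-TZVP gives -42.0 kcal/mol, 0.1 kcal/mol away, inside the margin; taken over unchanged, the value at M06-2X/def2-TZVP would lie 3.0 kcal/mol from the one at ωB97M-V/def2-TZVP.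

How often such an estimate holds was counted on some computed cases of the class; for further cases it may hold less often.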